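`C[C:6](CC1CC1)([CH3:3])[N+:4](C)(C)[O-:1]`

Two methyl groups and a formally negative oxygen, O1, sit on the formally positive nitrogen N4 of the reactant, and N4 is bonded to C6 in the step as drawn: `C[C:6](CC1CC1)([CH3:3])[N+:4](C)(C)[O-:1]>>C[C:6](CC1CC1)=[CH2:3].C[N:4](C)[OH:1]`. The step drawn here, read from left to right, is a Cope elimination.

The reactant `C[C:6]([CH3:3])(CC1CC1)[N+:4](C)(C)[O-:1]` is an amine oxide, neutral overall, with its two formal charges on neighbouring atoms. C6 carries four groups: N4, the methyl group that holds C3 and H3, a second, unlabelled methyl group, and a methylene bridge to a cyclopropyl ring. The unlabelled methyl group and the bridge also bear hydrogens; the drawing takes H3 from C3. The connectivity links O1 to H3 through N4, C6 and C3.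

Two separate molecules stand on the product side. The alkene `[CH2:3]=[C:6](C)CC1CC1` has C3 as its methylene end, and C6 is its inner alkene carbon. The other product, `C[N:4](C)[OH:1]`, is a neutral hydroxylamine in which O1 bears the former H3 and is bonded to N4, and neither atom has a formal charge. The new bond is H3-O1. C3-H3 is lost, and C6-N4 breaks. C3-C6 rises to a double bond.

One set of geometries, optimised at B3LYP-D3(BJ)/def2-SVP, serves both levels; the energies are electronic, in the gas phase; a reaction energy is the difference between the separate, relaxed molecules of the two sides. The reaction energy of this step is -6.2 kcal/mol at B3LYP/def2-SVP, 3.8 kcal/mol at B3LYP-D3(BJ)/def2-SVP; the shift is +10.0 kcal/mol; the two levels give the reaction energy opposite signs. In this class, with 81 steps counted, the same change of level shifts the reaction energy by +8.3 kcal/mol in the median, by +6.8 kcal/mol to +10.5 kcal/mol in eight of ten; not among those counted, this step lies inside that span. Given a further step of the class, its reaction energy at B3LYP/def2-SVP plus 8.3 kcal/mol stands for the one at B3LYP-D3(BJ)/def2-SVP, give or take 2.2 kcal/mol (how far that span reaches from its median); the margin is on the shift between the two levels alone, not on how accurate either level is. This step by the rule: -6.2 kcal/mol plus 8.3 kcal/mol comes to 2.1 kcal/mol, against 3.8 kcal/mol at B3LYP-D3(BJ)/def2-SVP, 1.7 kcal/mol away, inside the margin; the rule aside, 10.0 kcal/mol separates the value at B3LYP/def2-SVP from the value at B3LYP-D3(BJ)/def2-SVP.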